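Ring first. In `[N-:4]=[N+:1]=[O:9].C[C:2]#[C:8]Cc1ccccc1>>C[c:2]1[n:4][n:1][o:9][c:8]1Cc1ccccc1`, the atoms to watch are O9, N1 and N4 of `[N-]=[N+]=O` and C2 and C8 of the alkyne `CC#CCc1ccccc1`; at the saddle point these reacting atoms form a ring of five.

As drawn, from left to right, this step is a 1,3-dipolar cycloaddition of nitrous oxide to an alkyne.

Going through the drawing: C8 carries the benzyl group and C2 carries the methyl group. Two bonds form, O9-C8 and N4-C2. O9-N1, N1-N4 and C8-C2 remain as connections in the product. The product `C[c:2]1[n:4][n:1][o:9][c:8]1Cc1ccccc1` has a five-membered ring of one oxygen, two nitrogens and two carbons, with the benzyl group still on C8 and the methyl group still on C2.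

Open points for these notes: how high is the barrier to closing this ring? What does the reaction energy come to? And how far do those two numbers differ from one level to the next?

Energies are given in electronic energy at B3LYP-D3(BJ)/def2-SVP in the gas phase, unless something else is named, and a barrier is counted from the separated molecules. The saddle point and the minima on both sides were optimised at B3LYP-D3(BJ)/def2-SVP, and every other level here is a single point on those geometries.

Starting from the geometry's own level, the calculation arrives at a 23.3 kcal/mol barrier in electronic energy above the separated molecules at B3LYP-D3(BJ)/def2-SVP in the gas phase. For the step as a whole there is a reaction energy in electronic energy between the separate, relaxed molecules of the two sides at B3LYP-D3(BJ)/def2-SVP in the gas phase that comes to -45.2 kcal/mol.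

Now the single points, one functional at a time, with the two basis sets of one functional side by side. The first of that pair lands on a 27.4 kcal/mol barrier in electronic energy above the separated molecules at M06-2X/6-31G(d)//B3LYP-D3(BJ)/def2-SVP in the gas phase. That level also carries a reaction energy in electronic energy between the separate, relaxed molecules of the two sides at M06-2X/6-31G(d)//B3LYP-D3(BJ)/def2-SVP in the gas phase that comes to -51.8 kcal/mol, and set against B3LYP-D3(BJ)/def2-SVP, M06-2X/6-31G(d)//B3LYP-D3(BJ)/def2-SVP raises the barrier, counted from the separated molecules, by 4.1 kcal/mol, both in electronic energy in the gas phase.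

Same functional, other basis set, and the answer to the height question is a 28.7 kcal/mol barrier in electronic energy above the separated molecules at M06-2X/6-311+G(d,p)//B3LYP-D3(BJ)/def2-SVP in the gas phase. Its partner for the step as a whole is a reaction energy in electronic energy between the separate, relaxed molecules of the two sides at M06-2X/6-311+G(d,p)//B3LYP-D3(BJ)/def2-SVP in the gas phase that comes to -45.9 kcal/mol, and set against B3LYP-D3(BJ)/def2-SVP, M06-2X/6-311+G(d,p)//B3LYP-D3(BJ)/def2-SVP raises the barrier, counted from the separated molecules, by 5.4 kcal/mol, both in electronic energy in the gas phase.

The next functional, with the basis set that the geometries used, yields a 28.1 kcal/mol barrier in electronic energy above the separated molecules at ωB97X-D/def2-SVP//B3LYP-D3(BJ)/def2-SVP in the gas phase. Beside it stands a reaction energy in electronic energy between the separate, relaxed molecules of the two sides at ωB97X-D/def2-SVP//B3LYP-D3(BJ)/def2-SVP in the gas phase that comes to -49.1 kcal/mol, and set against B3LYP-D3(BJ)/def2-SVP, ωB97X-D/def2-SVP//B3LYP-D3(BJ)/def2-SVP raises the barrier, counted from the separated molecules, by 4.8 kcal/mol, both in electronic energy in the gas phase.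

The functional after that, now with a triple-zeta basis set, yields a 28.6 kcal/mol barrier in electronic energy above the separated molecules at ωB97M-V/def2-TZVP//B3LYP-D3(BJ)/def2-SVP in the gas phase. Beside it stands a reaction energy in electronic energy between the separate, relaxed molecules of the two sides at ωB97M-V/def2-TZVP//B3LYP-D3(BJ)/def2-SVP in the gas phase that comes to -46.2 kcal/mol, and set against B3LYP-D3(BJ)/def2-SVP, ωB97M-V/def2-TZVP//B3LYP-D3(BJ)/def2-SVP raises the barrier, counted from the separated molecules, by 5.3 kcal/mol, both in electronic energy in the gas phase.

Final functional, same triple-zeta basis set: the calculation arrives at a 26.4 kcal/mol barrier in electronic energy above the separated molecules at PBE0-D3(BJ)/def2-TZVP//B3LYP-D3(BJ)/def2-SVP in the gas phase. Here the step as a whole has a reaction energy in electronic energy between the separate, relaxed molecules of the two sides at PBE0-D3(BJ)/def2-TZVP//B3LYP-D3(BJ)/def2-SVP in the gas phase that comes to -47.1 kcal/mol, and set against B3LYP-D3(BJ)/def2-SVP, PBE0-D3(BJ)/def2-TZVP//B3LYP-D3(BJ)/def2-SVP raises the barrier, counted from the separated molecules, by 3.1 kcal/mol, both in electronic energy in the gas phase.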